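Which groups sit on or next to the reacting atoms in `CC[N+:9](=[CH2:4])[O-:2].C/[N:6]=[CH:7]/CC(F)(F)F>>CC[N:9]1[CH2:4][N:6](C)[C@@H:7](CC(F)(F)F)[O:2]1`?

As drawn, from left to right, this step is a 1,3-dipolar cycloaddition of a nitrone to an imine.

In the nitrone `CC[N+:9](=[CH2:4])[O-:2]`, N9 carries an ethyl group and a formal positive charge. It is doubly bonded to C4, a methylene end, and singly bonded to O2, which bears a formal negative charge. In the imine `C/[N:6]=[CH:7]/CC(F)(F)F`, N6 carries a methyl group and is doubly bonded to C7. C7 bears one hydrogen and a trifluoroethyl group.

Which bonds change, and between which atoms? Two bonds form. C4-N6 forms between the methylene end of the nitrone and the imine nitrogen, and O2-C7 forms between the nitrone oxygen and the imine carbon. C4-N9 drops to a single bond, and N6-C7 drops to a single bond.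

What does the product look like as drawn? In `CC[N:9]1[CH2:4][N:6](C)[C@@H:7](CC(F)(F)F)[O:2]1`, a five-membered ring runs through O2, N9, C4, N6 and C7, and no atom carries a formal charge. C7 is a stereocentre, drawn as one configuration.

The zero of every barrier is the separated molecules; no structure was relaxed in a solvent model: each such model acts on the gas-phase geometries as they are; the barriers told here are electronic energies, all at B3LYP-D3(BJ)/def2-SVP. The barrier of this step is 7.4 kcal/mol in a conductor-like polarizable continuum model of acetonitrile, 6.3 kcal/mol in the SMD (solvation model based on density) continuum model of acetonitrile; the shift with the change of model is -1.1 kcal/mol. With 65 steps of this class counted, the same change of model shifts the barrier by -1.1 kcal/mol in the median, and by -1.7 kcal/mol to -0.6 kcal/mol in eight of ten; this step, itself counted, lies within that span. When a further step of the class is taken up, the estimate of the barrier in the SMD model of acetonitrile is the value in the conductor-like model of acetonitrile less 1.1 kcal/mol, plus or minus 0.6 kcal/mol, the span's greatest distance from the median; the margin is on the shift alone, not on how true either model is; at 0.6 kcal/mol the margin is over half of the median's 1.1 kcal/mol: the rule says which way the barrier shifts rather than how far. For the step at hand, 7.4 kcal/mol less 1.1 kcal/mol gives 6.3 kcal/mol, the very value computed in the SMD model of acetonitrile, to the tenth; with nothing taken off the gap would be 1.1 kcal/mol.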